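A: How high is the barrier of this step, and how far does that number differ from one level of theory to another?

B: The bonds to be made and broken can be read off the labels in `C[N-:5][N+:3]#[C:7]C(F)(F)F.CCOC[C:8]#[CH:6]>>CCOC[c:8]1[c:7](C(F)(F)F)[n:3][n:5](C)[cH:6]1`. C7-C8 and N5-C6 form, and no bond is drawn as breaking. C7 carries the trifluoromethyl group, C8 the ethoxymethyl group and N5 the methyl group, while C6 is the terminal alkyne carbon with its hydrogen. C7-N3 and C8-C6 are drawn triple on the left and stand in a ring on the right. That ring, as drawn in the product, has five atoms: C8, C7, N3, N5 and C6. As drawn, from left to right, this step is a 1,3-dipolar cycloaddition of a nitrile imine to an alkyne. At the saddle point the reacting atoms form a ring of five atoms.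

Now to where the structures come from. The saddle point and the minima on both sides were optimised at B3LYP-D3(BJ)/def2-SVP, and each other level here is a single point on those same structures. The level is B3LYP-D3(BJ)/def2-SVP in the gas phase, the energies are given in electronic energy and a barrier is counted from the separated molecules, unless something else is named. Three questions are open. How high is the saddle point at the level of the optimisation? What do the other levels give for the very same structures? And by how much does each of them differ from the level of the optimisation?

For the saddle point the calculation gives a barrier of 3.4 kcal/mol above the separated molecules, in electronic energy at B3LYP-D3(BJ)/def2-SVP in the gas phase. On another basis set with the same functional, the next single point shows a barrier of 7.0 kcal/mol above the separated molecules, in electronic energy at B3LYP-D3(BJ)/def2-TZVP//B3LYP-D3(BJ)/def2-SVP in the gas phase. With a different functional on that same basis set, the result is a barrier of 8.3 kcal/mol above the separated molecules, in electronic energy at ωB97M-V/def2-TZVP//B3LYP-D3(BJ)/def2-SVP in the gas phase. The last level has a functional and a basis set of its own, and its result is a barrier of 7.8 kcal/mol above the separated molecules, in electronic energy at ωB97X-D/6-311+G(d,p)//B3LYP-D3(BJ)/def2-SVP in the gas phase.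

Now the two ends of the step, in the same order. The optimisation's own level yields a reaction energy that comes to -118.4 kcal/mol between the separate, relaxed molecules of the two sides, in electronic energy at B3LYP-D3(BJ)/def2-SVP in the gas phase. The next single point yields a reaction energy that comes to -108.1 kcal/mol between the separate, relaxed molecules of the two sides, in electronic energy at B3LYP-D3(BJ)/def2-TZVP//B3LYP-D3(BJ)/def2-SVP in the gas phase. Its neighbour on the same basis set has a reaction energy that comes to -118.8 kcal/mol between the separate, relaxed molecules of the two sides, in electronic energy at ωB97M-V/def2-TZVP//B3LYP-D3(BJ)/def2-SVP in the gas phase. The last level has a reaction energy that comes to -119.7 kcal/mol between the separate, relaxed molecules of the two sides, in electronic energy at ωB97X-D/6-311+G(d,p)//B3LYP-D3(BJ)/def2-SVP in the gas phase.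

That leaves your second question, the shifts of the barrier, level by level. For the first single point, set against B3LYP-D3(BJ)/def2-SVP, B3LYP-D3(BJ)/def2-TZVP//B3LYP-D3(BJ)/def2-SVP raises the barrier, counted from the separated molecules, by 3.6 kcal/mol; both barriers are in electronic energy in the gas phase. For the second, set against B3LYP-D3(BJ)/def2-SVP, ωB97M-V/def2-TZVP//B3LYP-D3(BJ)/def2-SVP raises the barrier, counted from the separated molecules, by 4.9 kcal/mol; both barriers are in electronic energy in the gas phase. For the third, set against B3LYP-D3(BJ)/def2-SVP, ωB97X-D/6-311+G(d,p)//B3LYP-D3(BJ)/def2-SVP raises the barrier, counted from the separated molecules, by 4.4 kcal/mol; both barriers are in electronic energy in the gas phase.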